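Question: how high is the barrier for the fragmentation `C[CH:6]([N:8]=[CH2:5])[CH2:7]O>>C[CH:6]=[N+:8]=[CH-:5].O[CH3:7]`, and what does its transition state look like, set against a forecast made from the structures alone?

The forecaster could see the drawn structures, the list of bonds that change, the level of theory and the medium. It could see none of the calculated energies, lengths or bond orders. The reactant `[CH2:5]=[N:8][CH:6](C)[CH2:7]O` carries a methylene imine group on C6, and C6 also bears a methyl group and the hydroxymethyl carbon C7. In the step, H5 leaves C5 and goes to C7. The bond C5-H5 breaks, the bond C7-H5 forms, and the bond C6-C7 breaks. The fragments are `[CH-:5]=[N+:8]=[CH:6]C` and `[CH3:7]O`. The reacting atoms H5, C5, N8, C6 and C7 make up a ring of five atoms at the transition state.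

The forecaster reasoned that a ring of five atoms should be a poorly aligned arrangement for a hydrogen shift. It reasoned that the hydrogen would have to leave an imine carbon whose bond to hydrogen should be strong. The forecaster thought that the negative carbon left on C5 would find support only from the neighbouring nitrogen. The hydroxyl group on C7 and the methyl group on C6 were expected to help only mildly. The forecaster judged that the products would lie high above the reactant, so that the barrier should be very high. The forecaster concluded that the transition state would be late, with H5 expected to be moving toward C7 and with C6-C7 expected to be substantially opened.

Now the calculation, starting with the geometry. In the reactant the calculation gives C5-H5 measuring 1.10 Å at the reactant end of the path. At the saddle point it gives C5-H5 measuring 1.37 Å at the transition state. On this length, the forecast of 1.42 Å for C5-H5 is 0.05 Å longer than the calculated value and counts as a hit. The partner bond of the moving hydrogen appears as C7-H5 measuring 1.44 Å, and the product minimum shows C7-H5 measuring 1.11 Å at the product end of the path.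

The carbon-carbon bond is the next to ask about. The calculation starts from C6-C7 measuring 1.53 Å at the reactant end of the path. The saddle point shows C6-C7 measuring 2.54 Å at the transition state. On this distance, the forecast of 2.25 Å for C6-C7 is 0.29 Å shorter than the calculated value.

The motion across the saddle point is described by a single imaginary frequency of 1451i cm-1. Within that mode, of the stretching of the three forming and breaking bonds in the imaginary mode, C7-H5 makes up 56%, and of the stretching of the three forming and breaking bonds in the imaginary mode, C5-H5 makes up 44%. For the remaining bond, of the stretching of the three forming and breaking bonds in the imaginary mode, C6-C7 makes up 0%.

How far have the bonds come? A word on the measures: the charges are IAO charges and the bond orders are of Wiberg's kind, in the IAO basis, at B3LYP-D3(BJ)/def2-SVP. For the hydrogen transfer, C7-H5 stands at 47% of its change in bond order at the transition state, and C5-H5 stands at 46% of its change in bond order. For the carbon-carbon bond, C6-C7 stands at 67% of its change in bond order. The calculation also finds C6-N8 with a bond order of 1.35. Over the set, the three forming and breaking bonds have made 53% of their change in bond order on average. As for the course of the path, the path runs in one stage, and the calculation gives a synchronicity of 0.87 at the transition state. On the place of the saddle point along the path, the blind forecast that the transition state would be late does not hold: this is a central transition state.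

The charges tell where the electrons of the opening bond go. The calculation gives C7 with a charge of -0.05 e at the reactant end of the path and C7 with a charge of -0.21 e at the transition state. For the carbon that gives up the hydrogen it gives C5 with a charge of -0.11 e at the reactant end of the path and C5 with a charge of -0.11 e at the transition state.

There remain the energies. The convention is stated once: what follows is electronic energy at M06-2X/def2-TZVP on geometries from B3LYP-D3(BJ)/def2-SVP in the gas phase wherever nothing else is named, with each barrier counted from the minimum at the reactant end of the path. Between the two ends the calculation gives a 43.1 kcal/mol reaction energy in electronic energy between the minima at the two ends of the path at M06-2X/def2-TZVP//B3LYP-D3(BJ)/def2-SVP in the gas phase. For the climb to the saddle point it gives a barrier in electronic energy above the minimum at the reactant end of the path at M06-2X/def2-TZVP//B3LYP-D3(BJ)/def2-SVP in the gas phase that comes to 91.4 kcal/mol. On the barrier, the blind forecast of 78.0 kcal/mol for the barrier in electronic energy above the minimum at the reactant end of the path at M06-2X/def2-TZVP//B3LYP-D3(BJ)/def2-SVP in the gas phase lies 13.4 kcal/mol under the calculated value.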